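The forecaster could see the drawn reaction and the bonds that change, and nothing of the calculation: no energy, no length, no charge. The reaction is `Cl/[CH:8]=[CH:3]\[CH:1]=[CH2:5].C[C:9]#[C:4]C#N>>C[C:9]1=[C:4](C#N)[C@H:8](Cl)[CH:3]=[CH:1][CH2:5]1`.

The step drawn here, read from left to right, is a Diels-Alder reaction with an alkyne as the dienophile.

Partner A is `[CH2:5]=[CH:1]/[CH:3]=[CH:8]\Cl`, which bears C1, C3, C5 and C8, and partner B is `C[C:9]#[C:4]C#N`, which bears C4 and C9. What can be read from the drawing alone? Partner A carries a chlorine on C8, and its other end, C5, is an unsubstituted methylene end. Partner B carries a methyl group on C9 and a cyano group on C4. Two bonds form, C5-C9 and C8-C4, and they close a six-membered ring in the product. Going round that ring, the atoms are C5, C1, C3, C8, C4 and C9. C1-C3 rises to a double bond, while C5-C1 and C3-C8 each drop to a single bond. C9-C4, a triple bond in partner B, is a double bond in the product. The chlorine stays on C8 and the cyano group stays on C4, so these two groups end up on neighbouring ring atoms.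

What should the two new bonds look like at the saddle point? The forecaster reasoned that the cyano group on C4 would polarise the triple bond and that the two new bonds would grow unevenly. It argued that C9, the carbon remote from the cyano group, should carry the larger orbital amplitude. The bond from C9 to the exposed end C5 should then be the shorter one. The forecaster thought that the chlorine on C8 would point inward and press on the cyano group, and that this would hold C8-C4 longer. Both bonds were expected to stay long at the saddle point.

How high should the barrier be, and where on the path should the saddle point sit? The forecaster judged an alkyne with a single cyano group to be moderately reactive. It expected the inward chlorine to add to the barrier. The forecaster reasoned that moderate activation and a strongly exothermic reaction would place the transition state midway along the path.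

Does the change run through one transition state? The calculation locates a structure with a single imaginary frequency of 472i cm-1. Along the path the bonds change in one stage.

Where do the new bonds stand there? The optimised structure has C5-C9 at 2.15 Å at the transition state. The forecast of 2.18 Å for C5-C9 was 0.03 Å too long, which counts as a hit. On the chlorine-bearing side it has C8-C4 at 2.45 Å. The forecast of 2.38 Å for C8-C4 was 0.07 Å too short, which counts as a hit. For scale, the path closes with C5-C9 at 1.50 Å at the product end of the path and C8-C4 at 1.50 Å.

And the motion across the saddle point? Of the stretching of the two forming bonds in the imaginary mode, C5-C9 makes up 58%.

How far have the bonds come by that point? By bond order is meant the Wiberg bond order in the IAO basis, by charge the IAO charge, at B3LYP-D3(BJ)/def2-SVP. The transition state has a bond order of 0.37 for C5-C9 at the transition state and a bond order of 0.23 for C8-C4. In the four-carbon frame of partner A it has a bond order of 1.35 for C1-C3, a bond order of 1.50 for C5-C1 and a bond order of 1.54 for C3-C8. The alkyne unit of partner B has a bond order of 2.29 for C9-C4. C5-C9 has made 36% of its change in bond order, and C8-C4 has made 23% of its change in bond order. The two forming bonds have made 30% of their change in bond order on average. The same structure shows a synchronicity of 0.77 at the transition state. The blind forecast that the transition state would be central does not hold: the transition state is early.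

Does charge move between the partners on the way there? Partner A has given up 0.12 e of charge at the transition state, and partner B has taken up 0.12 e of charge at the transition state.

What does all this cost? The setting, unless another is named: enthalpy, ωB97M-V/def2-TZVP//B3LYP-D3(BJ)/def2-SVP, the gas phase, with a barrier measured from the separated molecules. The frontier orbitals of the two partners come in here. The gap from the HOMO of partner A to the LUMO of partner B at B3LYP-D3(BJ)/def2-SVP, 5.2 eV, is smaller than the gap from the HOMO of partner B to the LUMO of partner A at B3LYP-D3(BJ)/def2-SVP, 6.7 eV. Shaping the partners for the saddle point has its price: the electronic distortion energy of partner A at B3LYP-D3(BJ)/def2-SVP in the gas phase, 20.4 kcal/mol, is larger than that of partner B, 17.0 kcal/mol. The partners in that shape then meet with an electronic interaction energy of -14.3 kcal/mol between the two distorted partners at the transition state at B3LYP-D3(BJ)/def2-SVP in the gas phase. The 20.4 kcal/mol of electronic energy to distort partner A, the 17.0 kcal/mol of electronic energy to distort partner B and the electronic interaction energy of -14.3 kcal/mol between them add up to the barrier of 23.1 kcal/mol in electronic energy above the separated molecules at B3LYP-D3(BJ)/def2-SVP in the gas phase.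

Does a continuum medium change this? The barrier, counted from the separated molecules, moves by 0.0 kcal/mol on the way from the gas phase into the SMD (solvation model based on density) continuum model of acetonitrile, at B3LYP-D3(BJ)/def2-SVP, in electronic energy: the two values count as about the same. The barrier, counted from the separated molecules, moves by 0.6 kcal/mol on the way from the gas phase into the SMD (solvation model based on density) continuum model of toluene, at B3LYP-D3(BJ)/def2-SVP, in electronic energy: the two values count as about the same.

What does the whole step release? The two sides stand apart by a reaction energy that comes to -59.7 kcal/mol in enthalpy between the separate, relaxed molecules of the two sides at ωB97M-V/def2-TZVP//B3LYP-D3(BJ)/def2-SVP in the gas phase.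

And the height of the barrier itself? One set of structures, the saddle point and the minima on both sides as optimised at B3LYP-D3(BJ)/def2-SVP, gives a barrier in enthalpy above the separated molecules in the gas phase of 23.7 kcal/mol at B3LYP-D3(BJ)/def2-SVP, 23.2 kcal/mol at B3LYP-D3(BJ)/6-31G(d), 26.4 kcal/mol at B3LYP-D3(BJ)/def2-TZVP, 28.8 kcal/mol at ωB97X-D/def2-SVP and 29.8 kcal/mol at ωB97M-V/def2-TZVP. The blind forecast of 23.0 kcal/mol for the barrier in enthalpy above the separated molecules at ωB97M-V/def2-TZVP//B3LYP-D3(BJ)/def2-SVP in the gas phase was 6.8 kcal/mol too low.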